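`Cl[B:6](Cl)[CH2:7]/[CH:1]=[CH:2]/Oc1ccccc1`

A: Two bonds are at stake, B6-C2 and B6-C7, and the phenoxy member draws them like this: `Cl[B:6](Cl)[CH2:7]/[CH:1]=[CH:2]/Oc1ccccc1>>Cl[B:6](Cl)[C@@H:2](Oc1ccccc1)[CH:1]=[CH2:7]`. B6-C2 forms and B6-C7 breaks, in the same step. B6 travels from one end of the chain C7-C1-C2 to the other, C7-C1 rises to a double bond and C1-C2 drops to a single bond.

B: And the other member?

A: The cyanomethyl member: `N#CC/[CH:2]=[CH:1]/[CH2:7][B:6](Cl)Cl>>N#CC[C@H:2]([CH:1]=[CH2:7])[B:6](Cl)Cl`. The reacting atoms carry the same labels, and the boron atom keeps its two chlorines in both. The one change is the group on C2: phenoxy, bound through its oxygen, in one member; cyanomethyl, bound through a methylene carbon, in the other.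

B: Then the varied group stands directly on an atom that gains a bond, the atom B6 is heading for. C7, the atom that loses B6, lies two bonds away from it. What does the change do to the barrier? And what happens at each transition state, to B6-C2, to B6-C7, to the charge on C2?

A: Barrier first. Unless something else is named, an energy here is an electronic energy at ωB97M-V/def2-TZVP on geometries from B3LYP-D3(BJ)/def2-SVP in the gas phase and a barrier is counted from the reactant at its lowest located minimum. In the calculation, going from the cyanomethyl member to the phenoxy member raises the barrier in electronic energy above the reactant at its lowest located minimum at ωB97M-V/def2-TZVP//B3LYP-D3(BJ)/def2-SVP in the gas phase by 1.7 kcal/mol, from 22.5 kcal/mol to 24.2 kcal/mol.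

B: Now the transition states. Take B6-C2, the bond that ends on the carbon bearing the group. How far has it come?

A: The bond orders are of Wiberg's kind, in the IAO basis and the charges are IAO charges, at B3LYP-D3(BJ)/def2-SVP. With that in hand, the computed structures show that the share of its change in bond order that B6-C2 has made at the transition state of the phenoxy member, 68%, is larger than that at the transition state of the cyanomethyl member, 62%.

B: And B6-C7, the bond at the other end of the chain?

A: The share of its change in bond order that B6-C7 has made at the transition state of the phenoxy member, 48%, is larger than that at the transition state of the cyanomethyl member, 40%.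

B: Within each member, which of the two bonds has come further? And where on the path do the saddle points stand?

A: B6-C2 is further along than B6-C7 at the transition state of the cyanomethyl member, and B6-C2 is further along than B6-C7 at the transition state of the phenoxy member. As for the place on the path, the transition state is central in both members.

B: C2 carries the change. What charge sits on it at the saddle point?

A: The charge on C2 at the transition state of the cyanomethyl member, -0.17 e, is more negative than that at the transition state of the phenoxy member, 0.00 e.

B: And the two atoms B6 and C7?

A: The two members are about the same in the charge on B6 and the charge on C7, all at the transition state.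

B: Where does the step end? Both products carry B6 on C2, next to the new double bond C1-C7.

A: The calculation places the two ends of the path like this: the reaction energy in electronic energy between the reactant and the product, each at its lowest located minimum at ωB97M-V/def2-TZVP//B3LYP-D3(BJ)/def2-SVP in the gas phase for the phenoxy member, 4.9 kcal/mol, is higher than that for the cyanomethyl member, 2.2 kcal/mol.

B: And the barriers at the level of the geometries?

A: Computed there, the barrier in electronic energy above the reactant at its lowest located minimum at B3LYP-D3(BJ)/def2-SVP in the gas phase for the cyanomethyl member, 24.7 kcal/mol, is lower than that for the phenoxy member, 27.1 kcal/mol.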